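Study notes, reading the groups on the reacting atoms straight off the drawing: `[CH:2]#[N+:3][NH-:4].C[C:1](CO)=[CH2:8]>>C[C@@:1]1(CO)[NH:4][N:3]=[CH:2][CH2:8]1`. The step drawn here, read from left to right, is a 1,3-dipolar cycloaddition of a nitrile imine to an alkene.

The nitrile imine has no substituent beyond hydrogen. C2 bears one hydrogen and is triple-bonded to N3. N3 bears no hydrogen and carries the formal positive charge. N4, singly bonded to N3, bears one hydrogen and carries the formal negative charge.

The alkene is unsymmetrical. C8 is a methylene end with two hydrogens. C1 bears no hydrogen and carries two groups, a methyl group and a hydroxymethyl group. The hydroxyl group stands one carbon away from C1, and neither group has a bond that changes in this step.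

Two bonds form, each joining an end of one molecule to an end of the other. C2-C8 forms between the carbon end of the nitrile imine and the methylene end of the alkene. N4-C1 forms between the nitrogen end of the nitrile imine and the alkene carbon with the two groups. C8-C1 drops to a single bond, and C2-N3 drops to a double bond. At the saddle point the reacting atoms form a ring of five atoms.

The product is a neutral molecule with a new five-membered ring, and the two nitrogens are bonded to each other in it. C1 now bears N4, C8, the methyl group and the hydroxymethyl group, and it is a stereocentre, drawn as one configuration. C8 is a ring methylene, while C2 and N4 each still bear their one hydrogen.

Gas phase, electronic energies, barriers from the complex of the two partners; the geometries come from B3LYP-D3(BJ)/def2-SVP. Counted from the separated molecules this step's barrier at B3LYP-D3(BJ)/def2-SVP is negative, -0.9 kcal/mol: the two first bind to a complex 10.2 kcal/mol below them, and the saddle point still lies below where they started; so the barriers here count from that complex. One caution: in a basis of this size each partner borrows the other's basis functions once the two are close, which lowers the complex and the transition state by a few kcal/mol against the separated molecules (basis-set superposition). Between B3LYP-D3(BJ)/def2-SVP and B3LYP-D3(BJ)/def2-TZVP this step's barrier moves by +1.4 kcal/mol: from 9.3 kcal/mol to 10.7 kcal/mol. The 285 steps of its class computed alike show +0.7 kcal/mol in the median for that change, eight of ten between +0.1 kcal/mol and +1.5 kcal/mol: this step lies inside that span. A next step of this class computed alike: its barrier at B3LYP-D3(BJ)/def2-SVP plus the class's median, give or take 0.8 kcal/mol, is what to expect at B3LYP-D3(BJ)/def2-TZVP: it held in eight of ten or more of these steps. For this step too the sum came within the allowance: 10.0 kcal/mol, 0.7 kcal/mol from its barrier at B3LYP-D3(BJ)/def2-TZVP; with nothing added the two barriers lie 1.4 kcal/mol apart; this step is one of the 285 steps counted.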